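Notes on this step, for my own later use.

Bonds to track in `C1CC(C[S@H+:6][SiH2-:1])C1>>C1CC(C[S:6][SiH3:1])C1`: Si1-H6 forms and S6-H6 breaks. Si1-S6 is drawn as a single bond on both sides. H6 goes from one atom of that bond to the other.

As drawn, from left to right, this step is a shift of a hydrogen from sulfur to silicon in the Lewis adduct of a silylene with a single thiol molecule, the second half of the insertion into the S-H bond, computed in the gas phase.

Reading the left side: S6 carries three groups, namely Si1, H6 and a methylene carbon, and it bears the formal plus charge. Si1 bears the formal minus charge and has two hydrogens besides S6. The methylene carbon links S6 to a four-membered carbon ring. On the right side, S6 has two bonds, Si1 has three hydrogens besides S6, and neither atom bears a formal charge. The ring and the methylene link are drawn alike on both sides. The whole drawn change is therefore the two bonds to H6 and the pair of formal charges.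

So what do I need to pin down? How high is the saddle point between these two structures? From which starting point is that height counted, and what does a second starting point do to the number? What happens to it on the same geometries at other levels? What does a continuum medium do to it? And where does the step end?

Here the level is ωB97M-V/def2-TZVP//B3LYP-D3(BJ)/def2-SVP in the gas phase, energies are told in electronic energy and a barrier is measured from the reactant at its lowest located minimum, save where something else is named. On that count, the step has a barrier of 19.6 kcal/mol at ωB97M-V/def2-TZVP//B3LYP-D3(BJ)/def2-SVP in the gas phase, in electronic energy, above the reactant at its lowest located minimum.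

The minimum at the reactant end of the path is a starting point of its own. Counted from there, the step has a barrier of 18.4 kcal/mol at ωB97M-V/def2-TZVP//B3LYP-D3(BJ)/def2-SVP in the gas phase, in electronic energy, above the minimum at the reactant end of the path.

Next comes the level of theory, with the same geometries throughout. On the geometries optimised at B3LYP-D3(BJ)/def2-SVP, the saddle point's and those of the minima on both sides, the barrier in electronic energy above the reactant at its lowest located minimum in the gas phase comes to 16.2 kcal/mol at B3LYP-D3(BJ)/def2-SVP, 17.4 kcal/mol at B3LYP/6-31G(d), 17.4 kcal/mol at B3LYP-D3(BJ)/def2-TZVP and 19.6 kcal/mol at ωB97M-V/def2-TZVP.

Two of those entries deserve a line each as shifts against the level of the geometries themselves. In electronic energy in the gas phase, the change from B3LYP-D3(BJ)/def2-SVP to B3LYP/6-31G(d)//B3LYP-D3(BJ)/def2-SVP raises the barrier, counted from the reactant at its lowest located minimum, by 1.2 kcal/mol. Then, in electronic energy in the gas phase, the change from B3LYP-D3(BJ)/def2-SVP to B3LYP-D3(BJ)/def2-TZVP//B3LYP-D3(BJ)/def2-SVP raises the barrier, counted from the reactant at its lowest located minimum, by 1.2 kcal/mol.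

Four continuum treatments remain: two solvents, each under two models. At B3LYP-D3(BJ)/def2-SVP, in electronic energy, a conductor-like polarizable continuum model of acetonitrile in place of the gas phase raises the barrier, counted from the reactant at its lowest located minimum, by 4.4 kcal/mol. Under the other model, at B3LYP-D3(BJ)/def2-SVP, in electronic energy, the SMD (solvation model based on density) continuum model of acetonitrile in place of the gas phase raises the barrier, counted from the reactant at its lowest located minimum, by 4.1 kcal/mol. Now the second solvent. At B3LYP-D3(BJ)/def2-SVP, in electronic energy, a conductor-like polarizable continuum model of toluene in place of the gas phase raises the barrier, counted from the reactant at its lowest located minimum, by 2.3 kcal/mol. Again with the other model, at B3LYP-D3(BJ)/def2-SVP, in electronic energy, the SMD (solvation model based on density) continuum model of toluene in place of the gas phase raises the barrier, counted from the reactant at its lowest located minimum, by 1.7 kcal/mol.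

That leaves the end of the step, `[SiH3]SCC1CCC1`. The step has a reaction energy of -43.2 kcal/mol at B3LYP-D3(BJ)/def2-SVP in the gas phase, in electronic energy, between the minima at the two ends of the path. It also has a reaction energy of -44.8 kcal/mol at ωB97M-V/def2-TZVP//B3LYP-D3(BJ)/def2-SVP in the gas phase, in electronic energy, between the minima at the two ends of the path.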